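`FC(F)(F)C(F)(F)[CH:2]=[CH2:6].N#Cc1cccc([C:3](=[O:4])[O:1][OH:10])c1>>FC(F)(F)C(F)(F)[C@H:2]1[CH2:6][O:10]1.N#Cc1cccc([C:3]([OH:4])=[O:1])c1`

`NC(=O)[CH:2]=[CH2:6].N#Cc1cccc([C:3](=[O:4])[O:1][OH:10])c1>>NC(=O)[C@H:2]1[CH2:6][O:10]1.N#Cc1cccc([C:3]([OH:4])=[O:1])c1`

Taken from left to right as drawn, the one reaction is an epoxidation of an alkene by a peracid (the Prilezhaev reaction) and so is the other.

The single change between the two structures is the group on C2: the pentafluoroethyl member carries a pentafluoroethyl group there, and the carbamoyl member a carbamoyl group. The left-hand side of each reaction holds an alkene with its double bond C6-C2 and a peracid, a benzene ring with a cyano group and, meta to it, the peroxy acid group. In that group C3 is double-bonded to O4 and single-bonded to O1, O1 is bonded to O10, and O10 carries H10. The right-hand side of each reaction holds an epoxide, with its three-membered ring, and a carboxylic acid. For both members the new bonds are C6-O10, C2-O10 and H10-O4, while O10-H10 and O10-O1 are lost. O10 is now the ring oxygen. C6-C2 drops to a single bond, as does C3-O4, and O1-C3 rises to a double bond. The changed group stands directly on C2, an atom whose bonds change: on an alkene carbon at the left, on a ring carbon of the epoxide at the right. C6, the methylene end, is next to that carbon. None of the group's own atoms has a bond that forms or breaks.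

One definition serves both members: right-hand side less left-hand side, taken between the separate, relaxed molecules of the two sides; structures are not part of the comparison: reactants and products are those optimised at B3LYP-D3(BJ)/def2-SVP for both levels; which member has the lower, that is the more negative, reaction energy is said only for differences above 1.0 kcal/mol; only the level changes; the reaction energies stay electronic and in the gas phase.

For the reaction energy at B3LYP/def2-SVP the calculation returns -48.1 kcal/mol for the pentafluoroethyl member and -49.8 kcal/mol for the carbamoyl member; the two differ by 1.7 kcal/mol, with the carbamoyl member the lower.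

Taken at B3LYP-D3(BJ)/def2-SVP, the reaction energy is -48.0 kcal/mol in the pentafluoroethyl member's case and -49.8 kcal/mol in the carbamoyl member's: a difference of 1.8 kcal/mol, and the carbamoyl member lies lower.

Run the carbamoyl member's reaction forwards and the pentafluoroethyl member's backwards, on paper: the energy of that exchange is the carbamoyl member's reaction energy less the pentafluoroethyl member's.

The step from B3LYP/def2-SVP to B3LYP-D3(BJ)/def2-SVP changes the reaction energy of the pentafluoroethyl member by +0.1 kcal/mol and that of the carbamoyl member by 0.0 kcal/mol; that takes the difference from -1.7 kcal/mol to -1.8 kcal/mol: a change of 0.1 kcal/mol.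

The count for this class covers 570 pairs built from 412 reactions: the median sizes are 0.1 kcal/mol for the shift of a reaction energy and 0.1 kcal/mol for the change of a difference; in eight pairs out of ten the change stays at 0.2 kcal/mol or less; for the 315 pairs that can be ranked at B3LYP/def2-SVP, the ranking at B3LYP-D3(BJ)/def2-SVP is the same in 309, reversed in none and too close to call in 6; this pair is part of that count.

Given a further pair from this class, the difference at B3LYP/def2-SVP is kept as the estimate at B3LYP-D3(BJ)/def2-SVP, with 0.2 kcal/mol either way covering eight cases out of ten; the ranking is kept in 309 of 315 ranked pairs; here the difference is no steadier than a single reaction energy, whose median shift is 0.1 kcal/mol against 0.1 kcal/mol; the counts compare one setting with the other and give no verdict on either level.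

Held against that rule, this pair's difference changes by 0.1 kcal/mol, within the rule's 0.2 kcal/mol; the ranking is the same both times: the carbamoyl member lies lower at B3LYP/def2-SVP and at B3LYP-D3(BJ)/def2-SVP.

How often such an estimate holds was counted on some computed cases of the class; for further cases it may hold less often.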